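`C[n:8]1[n:6][cH:1][n:5][n:4]1`

A: The methyl group sits on N8 and a single hydrogen on C1 in this reaction: `C[n:8]1[n:6][cH:1][n:5][n:4]1>>C[N-:8][N+:6]#[CH:1].[N:5]#[N:4]`.

B: What stands next to those two atoms in the ring?

A: The ring has five atoms, one carbon and four nitrogens. N8 is bonded to N6 and N4, C1 is bonded to N6 and N5, and N4 is bonded to N5.

B: So N6 is the neighbour shared by the carbon and the methyl-bearing nitrogen. Do N4, N5 and N6 carry any group?

A: None of them does. The methyl group and the hydrogen are the only substituents on the ring.

B: Which ring bonds have to go to reach the products as drawn?

A: C1-N5 breaks and N8-N4 breaks. Those two bonds tie the N4 and N5 pair to the rest of the ring.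

B: What becomes of that pair?

A: N4 and N5 leave as dinitrogen, drawn with a triple bond between them.

B: And what is left of the ring?

A: An open chain runs from C1 through N6 to N8. C1 keeps its hydrogen and is drawn with a triple bond to N6. N6 carries a formal plus charge, N8 carries a formal minus charge, and the methyl group stays on N8.

B: Does a bond form between two atoms that were unbonded in the ring?

A: No. Every bond in the two products joins atoms that are already neighbours in the reactant, so the drawn change is one ring opening into two fragments.

B: How high is the saddle point between the ring and those fragments?

A: Energies are electronic, at B3LYP-D3(BJ)/def2-SVP; the barrier is counted from the minimum at the reactant end of the path; each number in a solvent rests on single points at the gas-phase geometries and is set against the gas phase; 0.5 kcal/mol or less counts as about the same. The calculation finds a barrier of 45.8 kcal/mol in the gas phase.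

B: The conductor-like model raises the barrier by 3.6 kcal/mol in acetonitrile and raises it by 2.1 kcal/mol in toluene.

A: SMD raises the barrier by 5.4 kcal/mol in acetonitrile and raises it by 3.7 kcal/mol in toluene.

B: Between the conductor-like model and SMD the barrier differs most for acetonitrile: by 1.8 kcal/mol, SMD's being the higher.

A: By charge is meant the IAO charge.

B: The labelled atoms are the five ring atoms of the reactant as drawn, C1, N4, N5, N6 and N8; at them C1-N5 and N8-N4 break, and C1-N6, N4-N5 and N6-N8 change their bond order.

A: The labelled atoms bear 0.37 e less charge, whatever its sign, at the transition state than at the reactant end of the path. Take 100 steps computed alike whose labelled atoms bear over 0.10 e less charge, signs aside, at the transition state: acetonitrile in the conductor-like model lowers the barrier in 31 of them, leaves it about the same in 35 and raises it in 34; this step is among the 34 with the higher barrier; in SMD acetonitrile raises this step's barrier.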